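In `[F:6][C:3][F:2].CC(C)(F)[C:7]#[CH:8]>>CC(C)(F)[C:7]1=[CH:8][C@@:3]1([F:6])[F:2]`, two fluorine atoms, F2 and F6, sit on C3, and next to C7 stands a carbon that carries two methyl groups and a fluorine atom. The step drawn here, read from left to right, is an addition of a singlet carbene to an alkyne (a cyclopropene forms). In the alkyne, C7 and C8 share the triple bond; C8 is the terminal carbon and bears one hydrogen atom. Two bonds form, C3-C8 and C3-C7, both at the carbene carbon, and C8-C7, drawn triple in the alkyne, is drawn double in the product. New in the product is a three-membered ring of C3, C7 and C8: C3 now bears two ring bonds and two fluorine atoms, while C7 and C8 share the ring double bond, with the substituted carbon on C7 and the hydrogen atom on C8. Gas phase, electronic energies, barriers from the separated molecules; the geometries come from B3LYP-D3(BJ)/def2-SVP. At B3LYP-D3(BJ)/def2-SVP this step's barrier is 4.8 kcal/mol, at ωB97M-V/def2-TZVP 11.7 kcal/mol: a move by +6.9 kcal/mol. Among the 82 steps of its class computed alike the median move is +6.8 kcal/mol; between +5.7 kcal/mol and +7.5 kcal/mol lie eight of ten: this step lies inside that span. For a next step of this class computed alike: add the class's median to the barrier at B3LYP-D3(BJ)/def2-SVP and allow for 1.1 kcal/mol: in eight of ten or more of these steps the sum lay that near the barrier at ωB97M-V/def2-TZVP. On this step itself the barrier at B3LYP-D3(BJ)/def2-SVP lies 6.9 kcal/mol from the one at ωB97M-V/def2-TZVP; the median added brings it to 11.6 kcal/mol, 0.1 kcal/mol away: within the allowance. The 82 steps counted do not include this step.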